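Begin with me at the reactant end of the path, with the two molecules as they are drawn. The whole step reads `C[C:6]#[CH:4].C1CC1[S:3][OH:5]>>C/[CH:6]=[CH:4]/[S@:3](C1CC1)=[O:5]`. The step drawn here, read from left to right, is a syn addition of a sulfenic acid to an alkyne over five centres, giving the vinyl sulfoxide.

Take the partners one at a time. On one side you have the alkyne `C[C:6]#[CH:4]`: C6 and C4 are joined by a triple bond, C6 carries a methyl group, and C4 is the terminal carbon with its own hydrogen. On the other side you have the sulfenic acid `C1CC1[S:3][OH:5]`. Here S3 is bonded to O5, and O5 carries H5, the one hydrogen that moves in this step. The cyclopropyl group on sulfur stays as it is, and so does the methyl group.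

Now read across to the right-hand side, `C/[CH:6]=[CH:4]/[S@@:3](=[O:5])C1CC1`. Compare the atoms and you can list the changes for yourself. H5 has left O5 and is bonded to C6, so O5-H5 breaks and C6-H5 forms. S3 is now bonded to C4, so C4-S3 is a new bond. That makes two bonds that form and one that breaks, and C6-C4 drops to a double bond while S3-O5 rises to a double bond. O5 stays on S3 as the oxygen of the sulfoxide.

You need two conventions for what comes. Unless something else is named, an energy here is an electronic energy at B3LYP-D3(BJ)/def2-SVP in the gas phase and a barrier is counted from the complex of the two partners. Also, by bond order is meant the Wiberg bond order in the IAO basis.

Look at C6-H5, C4-S3 and O5-H5 on the climb. 26% into the stretch of the path in which the bonds change, the electronic energy at B3LYP-D3(BJ)/def2-SVP in the gas phase stands at 14.7 kcal/mol above the complex of the two partners; C6-H5 is 1.73 Å long (bond order 0.14), C4-S3 is 2.51 Å long (0.20), O5-H5 is 1.02 Å long (0.72).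

Where does the transition state lie? The transition state lies at 42% of the stretch of the path in which the bonds change. How high is it? The calculation gives a barrier that comes to 18.2 kcal/mol in electronic energy above the complex of the two partners at B3LYP-D3(BJ)/def2-SVP in the gas phase. Right beside it stands a barrier that comes to 22.0 kcal/mol in electronic energy above the complex of the two partners at ωB97M-V/def2-TZVP//B3LYP-D3(BJ)/def2-SVP in the gas phase.

How far have the three bonds come at that saddle point? At the transition state the three forming and breaking bonds stand, on average, at 39% of their change in bond order; under 40% counts as early and over 60% as late, so it is early; the per cent of the stretch measures something else, the place on the way.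

Do O5-H5 and C6-H5 change together or one after the other? Along the path O5-H5 and C6-H5 change together. Where do those two stand at the saddle point? At the transition state, O5-H5 and C6-H5 are about equally far along. Along the path the bonds change in one stage.

Now return to H5, and to the pair S3 and C4. 51% into the stretch of the path in which the bonds change, the electronic energy at B3LYP-D3(BJ)/def2-SVP in the gas phase stands at 13.2 kcal/mol above the complex of the two partners; C6-H5 is 1.17 Å long (bond order 0.66), C4-S3 is 2.33 Å long (0.57), O5-H5 is 1.45 Å long (0.23). At 51% of that stretch the path is not yet at its end: the energy there lies 33.1 kcal/mol above the minimum at the product end of the path. The step as a whole has a reaction energy that comes to -19.9 kcal/mol in electronic energy between the minima at the two ends of the path at B3LYP-D3(BJ)/def2-SVP in the gas phase.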